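Task: follow this step along its path from the reactant end to the product end, and state the height of its barrier and the place of its transition state.

Answer: at the reactant end the two partners stand as drawn, and the reaction is `CC(=O)[C:2]#[N+:3][S-:1].C[C:5](c1cccs1)=[O:7]>>CC(=O)[C:2]1=[N:3][S:1][O:7][C@@:5]1(C)c1cccs1`. The step drawn here, read from left to right, is a 1,3-dipolar cycloaddition of a nitrile sulfide to a carbonyl group. This way round is one of two ways in which these two partners could add; calculation alone does not settle which way such partners take in an experiment.

Take the structures atom by atom. In the nitrile sulfide, C2 and N3 are joined by a triple bond, N3 carries a formal positive charge, and S1, bonded to N3, carries a formal negative charge. An acetyl group stands on C2. In the other partner, C5 is joined to O7 by a double bond and bears a methyl group and a thiophene ring. At this end of the path, C2 and C5 belong to different molecules, and S1 and O7 likewise.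

Setting the two sides of the drawing against each other gives the changes. Two bonds form: C2-C5 and S1-O7. C5-O7 drops to a single bond. C2 and N3, triply bonded on the left, are doubly bonded on the right. The drawn product holds a new five-membered ring. Its members, in order round the ring, are C2, N3, S1, O7 and C5. As drawn, the acetyl group stays on C2, and the product carries no formal charges.

What remains open lies in the energies and the bond lengths along the path. Throughout this answer, energies are given in electronic energy at B3LYP-D3(BJ)/def2-SVP in the gas phase and a barrier is counted from the complex of the two partners, unless something else is named. Likewise, by bond order is meant the Wiberg bond order in the IAO basis.

For the atom pairs C2 with C5 and S1 with O7, the point at 26% of the stretch of the path in which the bonds change has an electronic energy at B3LYP-D3(BJ)/def2-SVP in the gas phase of 19.2 kcal/mol above the complex of the two partners, with 2.24 Å for C2-C5 (bond order 0.17), 2.52 Å for S1-O7 (0.11).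

How high is the barrier? The calculation finds a 24.6 kcal/mol barrier in electronic energy above the complex of the two partners at B3LYP-D3(BJ)/def2-SVP in the gas phase, and beside it stands a 25.2 kcal/mol barrier in electronic energy above the complex of the two partners at ωB97M-V/def2-TZVP//B3LYP-D3(BJ)/def2-SVP in the gas phase.

Where does the transition state lie? The transition state is reached at 49% of the stretch of the path in which the bonds change.

Is this transition state early, central or late? Early or late is judged here by the bond orders: on average the two forming bonds have come 42% of their way at the transition state (early under 40%, late over 60%), which makes it central; the place on the way, in per cent of the stretch, is a second measure. Along the path the bonds change in one stage.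

Beyond the transition state, the bonds to read are again C2-C5 and S1-O7. For these two, the point at 98% of the stretch of the path in which the bonds change has an electronic energy at B3LYP-D3(BJ)/def2-SVP in the gas phase of 3.7 kcal/mol above the complex of the two partners, with 1.57 Å for C2-C5 (bond order 0.92), 1.92 Å for S1-O7 (0.77).

From the point at 98% of that stretch the energy has 8.0 kcal/mol yet to fall to the minimum at the product end of the path. The step has a reaction energy of -4.3 kcal/mol in electronic energy between the minima at the two ends of the path at B3LYP-D3(BJ)/def2-SVP in the gas phase. B3LYP-D3(BJ)/def2-SVP puts this step's reaction energy too high: on the same geometries ωB97M-V/def2-TZVP gives -19.7 kcal/mol.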